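How high is the barrier of this step, and how far does that number differ from one level of theory to another?

Let us start with the drawing and leave the energies for later: `CO/[CH:6]=[CH:1]/[CH:7]=[CH2:2].CC(=O)[C:8]#[C:9]C(F)(F)F>>CO[C@@H:6]1[CH:1]=[CH:7][CH2:2][C:9](C(F)(F)F)=[C:8]1C(C)=O`. Look at the chain in the left-hand molecule. Its four carbons run C6, C1, C7, C2, with one double bond between C6 and C1 and another between C7 and C2. A methoxy group sits on C6, while C2 is a methylene end that carries hydrogens alone. The other molecule has its triple bond between C8 and C9, with an acetyl group on C8 and a trifluoromethyl group on C9. Now compare the two sides. C2-C9 forms and C6-C8 forms, so the methylene end meets the carbon with the trifluoromethyl group, and the methoxy carbon meets the carbon with the acetyl group. A ring of six carbons closes in the product. Inside it, C7-C1 rises to a double bond, C2-C7 drops to a single bond, C1-C6 drops to a single bond, and C9-C8 drops to a double bond.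

The step drawn here, read from left to right, is a Diels-Alder reaction with an alkyne as the dienophile. Turning an acyl group about its bond to the alkyne carbon can give more than one saddle point, and only one of them is given here, so its barrier is not shown to be the lowest; in a check of twelve reactions of ester and ketone alkynes (b3lyp-d3bj with def2-svp, three starts each, one group turned) two or three were found, the next about as high as the lowest on ten.

The saddle point of this step, with the minima on both sides, was optimised at B3LYP-D3(BJ)/def2-SVP, and every other level below is a single point on those geometries. At that saddle point the reacting atoms form a ring of six atoms. Three things remain open. How high does the saddle point stand over the two separate molecules? How high does it stand over the complex that they form on the way in? And what do the other levels give for the same saddle point, and for the step as a whole?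

Begin with the level of the geometry itself. The level is B3LYP-D3(BJ)/def2-SVP in the gas phase, the energies are given in electronic energy and a barrier is counted from the separated molecules, unless something else is named. For this saddle point the calculation has a 1.8 kcal/mol barrier at B3LYP-D3(BJ)/def2-SVP in the gas phase, in electronic energy, above the separated molecules. The complex of the two molecules offers another starting point, and from it the calculation has a 7.7 kcal/mol barrier at B3LYP-D3(BJ)/def2-SVP in the gas phase, in electronic energy, above the complex of the two partners. Counted from the complex of the two partners the barrier in electronic energy at B3LYP-D3(BJ)/def2-SVP in the gas phase is 5.9 kcal/mol higher than counted from the separated molecules. The depth of the complex is no sharp number here: in a double-zeta basis close partners borrow each other's basis functions, and that lowers both the complex and the transition state by a few kcal/mol against the separated molecules.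

Now leave the geometries as they are and change the level. What height does the same saddle point take at each of the other two? The first single point brings a 4.5 kcal/mol barrier at PBE0-D3(BJ)/def2-TZVP//B3LYP-D3(BJ)/def2-SVP in the gas phase, in electronic energy, above the separated molecules. The second single point brings a 10.6 kcal/mol barrier at ωB97X-D/def2-TZVP//B3LYP-D3(BJ)/def2-SVP in the gas phase, in electronic energy, above the separated molecules.

Next comes the step as a whole, from the two starting molecules to the ring. The optimised structures give a -65.9 kcal/mol reaction energy at B3LYP-D3(BJ)/def2-SVP in the gas phase, in electronic energy, between the separate, relaxed molecules of the two sides. The first single point brings a -67.3 kcal/mol reaction energy at PBE0-D3(BJ)/def2-TZVP//B3LYP-D3(BJ)/def2-SVP in the gas phase, in electronic energy, between the separate, relaxed molecules of the two sides. The second one brings a -63.4 kcal/mol reaction energy at ωB97X-D/def2-TZVP//B3LYP-D3(BJ)/def2-SVP in the gas phase, in electronic energy, between the separate, relaxed molecules of the two sides.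

Last comes the comparison with the geometry's own level, taken in the same order. How far does each barrier stand from the one we began with? With B3LYP-D3(BJ)/def2-SVP as the reference, PBE0-D3(BJ)/def2-TZVP//B3LYP-D3(BJ)/def2-SVP gives a barrier, counted from the separated molecules, that is 2.7 kcal/mol higher, in electronic energy in the gas phase. For the second single point, with B3LYP-D3(BJ)/def2-SVP as the reference, ωB97X-D/def2-TZVP//B3LYP-D3(BJ)/def2-SVP gives a barrier, counted from the separated molecules, that is 8.8 kcal/mol higher, in electronic energy in the gas phase.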